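`COc1ccc([C:2]#[N+:8][O-:4])cc1.CO[C:1]#[CH:7]`

Two bonds have to be made, C2-C7 and O4-C1; the drawing shows none to be broken. The reaction as drawn is `COc1ccc([C:2]#[N+:8][O-:4])cc1.CO[C:1]#[CH:7]>>COc1ccc(-[c:2]2[n:8][o:4][c:1](OC)[cH:7]2)cc1`. As drawn, from left to right, this step is a 1,3-dipolar cycloaddition of a nitrile oxide to an alkyne.

The nitrile oxide, `COc1ccc([C:2]#[N+:8][O-:4])cc1`, has C2 triply bonded to N8, and N8 bonded to O4. N8 carries the positive formal charge and O4 the negative one. C2 also bears a benzene ring with a methoxy group in the para position. The alkyne, `CO[C:1]#[CH:7]`, has a triple bond between C1 and C7, with a methoxy group on C1 and a hydrogen atom on C7. In the product, `COc1ccc(-[c:2]2[n:8][o:4][c:1](OC)[cH:7]2)cc1`, the atoms C2, N8, O4, C1 and C7 make up a ring of five atoms. C2 is joined to C7, the carbon bearing the hydrogen atom, and O4 is joined to C1, the carbon bearing the methoxy group. Of the bonds already present, C2-N8 and N8-O4 come from the nitrile oxide and C7-C1 from the alkyne, and all three stand in the new ring.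

That leaves three things open: where the transition state lies on the path, how high the barrier is, and whether the two new bonds change together or one after the other.

Two conventions hold for all that comes. The level is B3LYP-D3(BJ)/def2-SVP in the gas phase, the energies are given in electronic energy and a barrier is counted from the complex of the two partners, unless something else is named. By bond order is meant the Wiberg bond order in the IAO basis, by charge the IAO charge.

Where on the path does the transition state lie? 18% of the stretch of the path in which the bonds change lies before the transition state. Judged by how far the bond changes have come at the transition state, 17% on average (under 40% early, over 60% late), the transition state is early; the per cent of the stretch says where it lies on the way, which is another measure.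

How high is the barrier? The calculation gives a barrier of 15.5 kcal/mol at B3LYP-D3(BJ)/def2-SVP in the gas phase, in electronic energy, above the complex of the two partners. Beside it stands a barrier of 18.7 kcal/mol at ωB97M-V/def2-TZVP//B3LYP-D3(BJ)/def2-SVP in the gas phase, in electronic energy, above the complex of the two partners.

The atoms to watch are C2 and C7 on one side of the new ring and O4 and C1 on the other. 18% into the stretch of the path in which the bonds change, the electronic energy at B3LYP-D3(BJ)/def2-SVP in the gas phase stands at 15.5 kcal/mol above the complex of the two partners; C2-C7 is 2.18 Å long (bond order 0.27), O4-C1 is 2.60 Å long (0.13).

Do C2-C7 and O4-C1 change together or one after the other? Along the path O4-C1 lags behind C2-C7. At what point of the stretch has each of the two bonds made half of its change? C2-C7 has made half of its change by 35% of the stretch of the path in which the bonds change, and O4-C1 has made half of its change by 63% of that stretch. The path has a single stage.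

Look once more at C2-C7 and O4-C1, the two bonds that close the ring. 98% into the stretch of the path in which the bonds change, the electronic energy at B3LYP-D3(BJ)/def2-SVP in the gas phase stands at 73.3 kcal/mol below the complex of the two partners; C2-C7 is 1.46 Å long (bond order 1.19), O4-C1 is 1.45 Å long (1.02). At 98% of that stretch the path is not yet at its end: the energy there lies 9.7 kcal/mol above the minimum at the product end of the path. The computed step has a -83.0 kcal/mol reaction energy at B3LYP-D3(BJ)/def2-SVP in the gas phase, in electronic energy, between the minima at the two ends of the path.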